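`N[c:8]1o[cH:3][c:2]([CH3:5])[cH:1]1`

Two bonds carry the step: C5-H5 breaks and C1-H5 forms. What has to be known beyond that? Start with the reactant, `N[c:8]1o[cH:3][c:2]([CH3:5])[cH:1]1`. It is a five-membered ring holding one oxygen, with an amino group on C8 and a methyl group, C5, on C2. C1 lies between C8 and C2 and bears one hydrogen of its own. H5 is one of the hydrogens of the methyl group.

Where does H5 go? It leaves C5 and ends on C1, the ring neighbour of C2. In the product, `N[C:8]1=[O+][CH-:3][C:2](=[CH2:5])[CH2:1]1`, C1 has become a methylene carbon, and C5 is a methylene end outside the ring. C5-C2 rises to a double bond. C2-C3 drops to a single bond, and C8-C1 drops to a single bond as well. The drawing puts a negative formal charge on C3 and a positive one on the ring oxygen, which is now doubly bonded to C8.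

What does the saddle point look like? H5 passes from C5 to C1 across C2, so the reacting atoms C5, H5, C1 and C2 form a ring of four atoms there.

How high is the climb, and how does the number depend on the level that supplies it? A convention comes before any energy: the level is B3LYP-D3(BJ)/def2-SVP in the gas phase and the energies are given in electronic energy, unless something else is named; a barrier is counted from the minimum at the reactant end of the path. The saddle point and the minima on both sides were optimised there, and the other levels are single points on those geometries.

For the geometry's own level the calculation gives a barrier of 98.0 kcal/mol in electronic energy above the minimum at the reactant end of the path at B3LYP-D3(BJ)/def2-SVP in the gas phase. Where does the path end? The calculation gives a 58.0 kcal/mol reaction energy in electronic energy between the minima at the two ends of the path at B3LYP-D3(BJ)/def2-SVP in the gas phase.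

What does the next level say of the same climb? The calculation gives a barrier of 101.4 kcal/mol in electronic energy above the minimum at the reactant end of the path at M06-2X/def2-TZVP//B3LYP-D3(BJ)/def2-SVP in the gas phase. Set against the starting level, going from B3LYP-D3(BJ)/def2-SVP to M06-2X/def2-TZVP//B3LYP-D3(BJ)/def2-SVP, in electronic energy in the gas phase, raises the barrier, counted from the minimum at the reactant end of the path, by 3.5 kcal/mol. For the two ends of the path the calculation gives a 63.3 kcal/mol reaction energy in electronic energy between the minima at the two ends of the path at M06-2X/def2-TZVP//B3LYP-D3(BJ)/def2-SVP in the gas phase.

And the third level? Here the calculation gives a barrier of 100.6 kcal/mol in electronic energy above the minimum at the reactant end of the path at ωB97M-V/def2-TZVP//B3LYP-D3(BJ)/def2-SVP in the gas phase. The ends of the path are separated by a 63.3 kcal/mol reaction energy in electronic energy between the minima at the two ends of the path at ωB97M-V/def2-TZVP//B3LYP-D3(BJ)/def2-SVP in the gas phase. As for the barrier's shift, going from B3LYP-D3(BJ)/def2-SVP to ωB97M-V/def2-TZVP//B3LYP-D3(BJ)/def2-SVP, in electronic energy in the gas phase, raises the barrier, counted from the minimum at the reactant end of the path, by 2.6 kcal/mol.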